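Three ring carbons carry the reacting groups in `CC(C)C[C:4]1=[CH:8]CCC[C@@H:1]1[N:2]=[N+:7]=[N-:5]>>CC(C)C[C:4]1=[CH:1]CCC[C@H:8]1[N:5]=[N+:7]=[N-:2]`: C1 bears an azide group through N2 and one hydrogen, its neighbour C4 bears an isobutyl group, and C8, bonded to C4 by the ring double bond, bears one hydrogen. The ring is six-membered; three methylene groups link C8 back to C1 and close it. Within the azide group N7 is the central nitrogen, with a formal positive charge, and N5 is the terminal nitrogen, with a formal negative charge. Read in sequence, N5, N7, N2, C1, C4 and C8 form a chain of six atoms, and N5 and C8 are its two ends. N5-C8 forms and N2-C1 breaks. In the ring, C4-C8 drops to a single bond and C1-C4 rises to a double bond. The azide group thus sits on C8 on the right-hand side, attached through N5, and N2 is there its terminal nitrogen. The stereocentre at C1 is gone, and C8 is a stereocentre in its place. C4 keeps its isobutyl group on both sides.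

As drawn, from left to right, this step is a [3,3]-sigmatropic shift of an allylic azide (Winstein rearrangement). The two sides of this step are mirror images of one molecule, which a drawing without stereo marks does not show: the step is degenerate.

The bond orders are of Wiberg's kind, in the IAO basis. Energies are given in electronic energy at B3LYP-D3(BJ)/def2-SVP in the gas phase, unless something else is named, and a barrier is counted from the minimum at the reactant end of the path. The path has a single stage. Where does the transition state lie? The transition state lies at 49% of the stretch of the path in which the bonds change. The atoms to look at there are N5 and C8 on one side, N2 and C1 on the other. 49% into the stretch of the path in which the bonds change, the electronic energy at B3LYP-D3(BJ)/def2-SVP in the gas phase stands at 23.1 kcal/mol above the minimum at the reactant end of the path; N5-C8 is 2.20 Å long (bond order 0.30), N2-C1 is 2.18 Å long (0.31). The climb comes out as a barrier of 23.1 kcal/mol in electronic energy above the minimum at the reactant end of the path at B3LYP-D3(BJ)/def2-SVP in the gas phase. Beside it stands a barrier of 25.8 kcal/mol in electronic energy above the minimum at the reactant end of the path at ωB97M-V/def2-TZVP//B3LYP-D3(BJ)/def2-SVP in the gas phase.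

Do the two bonds change together or one after the other? Along the path N5-C8 lags behind N2-C1. In figures, N2-C1 is half changed at 36% of the stretch of the path in which the bonds change, and N5-C8 is half changed at 64% of that stretch. How far have the bond changes come at the transition state? Judged by how far the bond changes have come at the transition state, 49% on average (under 40% early, over 60% late), the transition state is central; the per cent of the stretch says where it lies on the way, which is another measure.

The bonds to look at next are N5-C8 and N2-C1. 98% into the stretch of the path in which the bonds change, the electronic energy at B3LYP-D3(BJ)/def2-SVP in the gas phase stands at 8.3 kcal/mol above the minimum at the reactant end of the path; N5-C8 is 1.56 Å long (bond order 0.84), N2-C1 is 2.72 Å long (0.03). At 98% of that stretch the path is not yet at its end: the energy there lies 9.1 kcal/mol above the minimum at the product end of the path. The calculation finds a reaction energy of -0.8 kcal/mol in electronic energy between the minima at the two ends of the path at B3LYP-D3(BJ)/def2-SVP in the gas phase.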